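`O=[c:3]1[nH][nH:6][c:9](O)[cH:4]1`

Three bonds have to be dealt with before any energy means anything: N6-C3 forms, C3-C4 breaks, and N6-C9 breaks. The starting material is `O=[c:3]1[nH][nH:6][c:9](O)[cH:4]1`, a five-membered ring in which N6 is joined to C9, C9 to C4, and C4 to the carbonyl carbon C3. Cutting the ring at those two places releases the C9-C4 pair, with its hydroxyl group, as `O[C:9]#[CH:4]`. C3, N6 and the other nitrogen are left over, and the new bond closes them into the three-membered ring of `O=[C:3]1N[NH:6]1`. At the saddle point the reacting atoms N6, C3, C4 and C9 form a ring of four atoms.

What has to be fixed before a barrier can be quoted? The convention: energies are given in electronic energy at B3LYP-D3(BJ)/def2-SVP in the gas phase, unless something else is named, and a barrier is counted from the minimum at the reactant end of the path. The saddle point and the minima on both sides were optimised at that level, and every other level is a single point on those same geometries.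

How high is the climb at the geometry's own level? The calculation gives a barrier of 126.4 kcal/mol in electronic energy above the minimum at the reactant end of the path at B3LYP-D3(BJ)/def2-SVP in the gas phase. And where does the path end? It gives a reaction energy in electronic energy between the minima at the two ends of the path at B3LYP-D3(BJ)/def2-SVP in the gas phase that comes to 86.6 kcal/mol.

Does that number belong to the step or to the level? The sceptic's test is to change the level and look again. Take away the dispersion term and keep everything else: the calculation gives a barrier of 126.2 kcal/mol in electronic energy above the minimum at the reactant end of the path at B3LYP/def2-SVP//B3LYP-D3(BJ)/def2-SVP in the gas phase, and going from B3LYP-D3(BJ)/def2-SVP to B3LYP/def2-SVP//B3LYP-D3(BJ)/def2-SVP, in electronic energy in the gas phase, moves the barrier, counted from the minimum at the reactant end of the path, by 0.3 kcal/mol, which counts as about the same.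

What happens with the next level by name? The calculation gives a barrier of 125.1 kcal/mol in electronic energy above the minimum at the reactant end of the path at M06-2X/def2-TZVP//B3LYP-D3(BJ)/def2-SVP in the gas phase. Against the starting value, going from B3LYP-D3(BJ)/def2-SVP to M06-2X/def2-TZVP//B3LYP-D3(BJ)/def2-SVP, in electronic energy in the gas phase, lowers the barrier, counted from the minimum at the reactant end of the path, by 1.3 kcal/mol. The path's end comes out as a reaction energy in electronic energy between the minima at the two ends of the path at M06-2X/def2-TZVP//B3LYP-D3(BJ)/def2-SVP in the gas phase that comes to 83.0 kcal/mol.

One level remains to be asked. There the calculation gives a barrier of 126.0 kcal/mol in electronic energy above the minimum at the reactant end of the path at ωB97M-V/def2-TZVP//B3LYP-D3(BJ)/def2-SVP in the gas phase, with a reaction energy in electronic energy between the minima at the two ends of the path at ωB97M-V/def2-TZVP//B3LYP-D3(BJ)/def2-SVP in the gas phase that comes to 85.6 kcal/mol. As for the shift, going from B3LYP-D3(BJ)/def2-SVP to ωB97M-V/def2-TZVP//B3LYP-D3(BJ)/def2-SVP, in electronic energy in the gas phase, moves the barrier, counted from the minimum at the reactant end of the path, by 0.5 kcal/mol, which counts as about the same.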